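`O=[N+]([O-])c1cccc([C@H:1]2[CH:5]=[CH:8][CH2:6][S@@:3](=O)[O:9]2)c1>>O=[N+]([O-])c1cccc(/[CH:1]=[CH:5]/[CH:8]=[CH2:6])c1.O=[S:3]=[O:9]`

`O=[S@:3]1[CH2:6][CH:8]=[CH:5][C@@H:1](C(F)(F)F)[O:9]1>>O=[S:3]=[O:9].FC(F)(F)/[CH:1]=[CH:5]/[CH:8]=[CH2:6]`

The pair shown is made of two reactions of a single class: from left to right as drawn, a retro-hetero-Diels-Alder loss of sulfur dioxide from a sultine to a diene each time.

The single change between the 3-nitrophenyl member and the trifluoromethyl member is the group on C1: a 3-nitrophenyl group in the one, a trifluoromethyl group in the other. On the left-hand side of each reaction stands one molecule, a sultine with a six-membered ring that runs C1, C5, C8, C6, S3, O9 and back to C1. A double bond joins C5 and C8 in this ring, and S3 carries an exocyclic oxygen in addition to O9 and C6. On the right-hand side stand two molecules: sulfur dioxide, made of S3, O9 and that exocyclic oxygen, and a diene, an open chain of the four carbons C1, C5, C8 and C6. Two bonds are gone in both members: C6-S3 breaks and C1-O9 breaks, which opens the ring and parts the two molecules. C6-C8 rises to a double bond, C5-C1 rises to a double bond, C8-C5 drops to a single bond and O9-S3 rises to a double bond. The changed group sits directly on C1, an atom whose bonds change. On the left-hand side C1 carries it beside O9 and C5; on the right-hand side it stands at the diene end opposite the methylene end C6. The 3-nitrophenyl group is bonded to C1 through a ring carbon, with its nitro group further off at the meta position of that ring; the trifluoromethyl group is bonded to C1 through its own carbon, which bears three fluorines.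

Which member has the lower, that is the more negative, reaction energy is said only for differences above 1.0 kcal/mol; for both members the reaction energy is taken between the separate, relaxed molecules of the two sides, right-hand side less left-hand side; at neither level is a structure relaxed again: reactants and products stand as optimised at B3LYP-D3(BJ)/def2-SVP; only the level changes; the reaction energies stay electronic and in the gas phase. Taken at B3LYP/def2-SVP, the reaction energy is 2.0 kcal/mol in the 3-nitrophenyl member's case and 3.8 kcal/mol in the trifluoromethyl member's: a difference of 1.8 kcal/mol, and the 3-nitrophenyl member lies lower. For the reaction energy at B3LYP-D3(BJ)/def2-SVP the calculation returns 10.4 kcal/mol for the 3-nitrophenyl member and 11.2 kcal/mol for the trifluoromethyl member; with a difference of 0.8 kcal/mol no lower member is named. Subtracting the 3-nitrophenyl member's reaction energy from the trifluoromethyl member's gives the energy of a formal exchange: the trifluoromethyl member's reaction forwards, the 3-nitrophenyl member's backwards. As the level changes, the 3-nitrophenyl member's reaction energy shifts by +8.4 kcal/mol, the trifluoromethyl member's by +7.4 kcal/mol; the difference reads +1.8 kcal/mol at B3LYP/def2-SVP and +0.8 kcal/mol at B3LYP-D3(BJ)/def2-SVP and so changes by 1.0 kcal/mol. For 240 pairs from 221 reactions of the class, one reaction energy shifts by 7.8 kcal/mol and a pair's difference by 0.2 kcal/mol (median sizes); in eight pairs out of ten the difference changes by 0.8 kcal/mol at most; 129 pairs can be ranked at B3LYP/def2-SVP, and at B3LYP-D3(BJ)/def2-SVP the ranking is unchanged in 121, reversed in none and lost, as too close, in 8; this pair was itself counted. If the pair is a new one of this class, take the difference as it stands at B3LYP/def2-SVP and use that value at B3LYP-D3(BJ)/def2-SVP: eight pairs out of ten stay within 0.8 kcal/mol; of the 129 ranked pairs the ranking survives in 121; for a single reaction energy the median shift is 7.8 kcal/mol, two times the difference's 0.2 kcal/mol or more; the 0.8 kcal/mol reflects how the differences scatter, not how accurate either level is. Carried over unchanged, this pair's difference would be off by 1.0 kcal/mol, outside the 0.8 kcal/mol allowed; the ranking that can be given at B3LYP/def2-SVP, with the 3-nitrophenyl member lower, is too close to call at B3LYP-D3(BJ)/def2-SVP.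

How often such an estimate holds was counted on some computed cases of the class; for further cases it may hold less often.

Oxidised sulfur needs a larger basis than def2-SVP. The reaction energies are better taken from ωB97M-V/def2-TZVP, which on the same geometries gives +5.5 kcal/mol for the 3-nitrophenyl member and +4.6 kcal/mol for the trifluoromethyl member.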